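What exactly changes in this step, atom by atom?

Let us begin with the drawing, `Br[C:4]#[N+:7][O-:6].COC(=O)[C:3]#[N:8]>>COC(=O)[c:3]1[o:6][n:7][c:4](Br)[n:8]1`, and with what sits at the reacting atoms. C4 carries a bromine atom, and C3 carries the ester group, bonded through its carbonyl carbon. As drawn, from left to right, this step is a 1,3-dipolar cycloaddition of a nitrile oxide to a cyano group.

On the left stand two molecules. The first, `[O-:6][N+:7]#[C:4]Br`, is the nitrile oxide: a chain of three atoms in which C4 is triple-bonded to N7, N7 bears a formal positive charge and O6, at the other end, bears a formal negative charge. The second, `COC(=O)[C:3]#[N:8]`, is a methyl ester with a cyano group on its carbonyl carbon; C3 and N8 are the two atoms of that triple bond. On the right stands one molecule, `COC(=O)c1nc(Br)no1`, built around a five-membered ring of two carbons, two nitrogens and one oxygen.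

Two bonds are new on the product side. C4-N8 forms between the carbon of the nitrile oxide and the nitrogen of the cyano group, and O6-C3 forms between the oxygen of the nitrile oxide and the carbon of the cyano group. The two triple bonds are gone: as the product is drawn, C4-N7 drops to a double bond, and N8-C3 drops to a double bond. The formal charges on N7 and O6 are gone as well.

Both reaction energies are taken between the separate, relaxed molecules of the two sides, the reactant side's energy being taken off the product side's; energies, geometries and harmonic frequencies alike come from B3LYP-D3(BJ)/def2-SVP, gas phase; the class is one in which two molecules become one. The correction of this step is +3.7 kcal/mol: its reaction energy is -61.2 kcal/mol in electronic energy and -57.5 kcal/mol with zero-point energy. The correction is a change in zero-point energy, the energy that every vibration keeps even at absolute zero: one molecule made from two has more vibrations than the two had together. For the 22,029 computed steps of whatever class in which two molecules become one, the largest with 28 non-hydrogen atoms, the correction has a median of +4.5 kcal/mol, and four in five lie between +3.4 kcal/mol and +5.6 kcal/mol; for a step whose class is not counted, that gives: electronic reaction energy plus 4.5 kcal/mol, margin 1.1 kcal/mol. That count is mostly of cycloadditions, though, and a whole class of any kind can lie outside its margin. +4.1 kcal/mol is the median correction of 66 counted steps of this one class; four in five of them lie from +3.7 kcal/mol to +5.3 kcal/mol; this step lies at the lower end of that range. With the class known, add 4.1 kcal/mol to a further step's electronic reaction energy to get the one with zero-point energy, with a margin of 1.2 kcal/mol, that range's farthest reach from its median; what the margin covers is the correction's spread, not the error of a reaction energy. On this step, by the count of molecules alone, -61.2 kcal/mol plus 4.5 kcal/mol gives -56.7 kcal/mol, 0.8 kcal/mol from the computed -57.5 kcal/mol: inside the count's margin of 1.1 kcal/mol. With the class known, -61.2 kcal/mol plus 4.1 kcal/mol comes to -57.1 kcal/mol, which leaves 0.4 kcal/mol to the computed -57.5 kcal/mol, inside the class's margin of 1.2 kcal/mol; of the two the class's rule lands nearer.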